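We begin with what the forecaster could see: the two structures, the bonds that change, the level and the medium. What it could not see was any number from the calculation. Let us put the step on the board: `COc1ccc([C:8]([CH2:3][CH2:4][CH:2]=[CH2:7])=[CH2:9])cc1>>COc1ccc([C:8](=[CH2:3])[CH2:9][CH2:7][CH:2]=[CH2:4])cc1`.

As drawn, from left to right, this step is a Cope rearrangement.

The molecules on the two sides of this step are the same, though atoms have changed places: the step is degenerate.

Let us read the drawing slowly. The chain carries a para-methoxyphenyl group on C8. In the drawing C4-C3 breaks and a new bond C7-C9 forms. C8-C9 and C7-C2 each drop to a single bond, and C3-C8 and C2-C4 each rise to a double bond. The atoms C2, C3, C4, C7, C8 and C9 are the ones we watch.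

Now we follow the forecaster, with the board still empty of numbers. The forecaster reasoned that a step with the same molecule on both sides should have its transition state midway between the two minima. It expected the breaking and forming bonds to have nearly equal length there. It judged that the aryl group on C8 would bias neither bond. It pictured C8 as shared by both. The forecaster argued that electrons spread over both three-carbon units would give C8 and C2 some radical-like character, but it mistook the source: on these middle carbons such character comes from a diyl form with both sigma bonds in place, not from allyl delocalisation. It thought that an aryl ring on C8 would stabilise that character and lower the barrier against the unsubstituted diene. It reasoned that such character would draw the two fragments closer together and shorten both partial bonds. The forecaster concluded that the transition state would be central and that C7-C9 and C4-C3 would share one length.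

We turn to the calculation. The reacting atoms form a ring of six atoms at the saddle point, and the ring is a chair.

Take the bond that closes: the path ends with a C7-C9 distance of 1.54 Å at the product end of the path, and it passes through a C7-C9 distance of 1.79 Å at the transition state. The forecast of 1.93 Å for C7-C9 is 0.14 Å longer than the calculated value and counts as a hit.

Now the bond that breaks: the path opens with a C4-C3 distance of 1.54 Å at the reactant end of the path, and it passes through a C4-C3 distance of 1.80 Å at the transition state. The forecast of 1.93 Å for C4-C3 is 0.13 Å longer than the calculated value and counts as a hit.

We need a yardstick next: the bond orders are of Wiberg's kind, in the IAO basis and the charges are IAO charges, at B3LYP-D3(BJ)/def2-SVP. The two carbons that join begin with -0.29 e on C7 at the reactant end of the path and -0.31 e on C9. The same pair then carries -0.24 e on C7 at the transition state and -0.24 e on C9.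

How far has each bond come? The two sigma bonds in play show a C7-C9 bond order of 0.69 and a C4-C3 bond order of 0.67. Next to them stand a C2-C4 bond order of 1.32 and a C3-C8 bond order of 1.27. Beside these stand a C7-C2 bond order of 1.30 and a C8-C9 bond order of 1.25.

Put as progress, C7-C9 stands at 69% of its change in bond order, while C4-C3 stands at 32% of its change in bond order. C7-C9 is further along than C4-C3 at the transition state. The two forming and breaking bonds have made 51% of their change in bond order on average at the transition state, and the calculation assigns a synchronicity of 0.63 at the transition state. The path has a single stage. The blind forecast that the transition state would be central holds: this is a central transition state.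

Now we come to the energies, and we fix the convention on the board: here the level is ωB97M-V/def2-TZVP//B3LYP-D3(BJ)/def2-SVP in the gas phase, energies are told in electronic energy and a barrier is measured from the reactant at its lowest located minimum, save where something else is named. For the two ends of the step, the calculation arrives at a reaction energy that comes to -0.1 kcal/mol in electronic energy between the reactant and the product, each at its lowest located minimum at ωB97M-V/def2-TZVP//B3LYP-D3(BJ)/def2-SVP in the gas phase.

What does a surrounding medium do to the climb? At B3LYP-D3(BJ)/def2-SVP, in electronic energy, a conductor-like polarizable continuum model of acetonitrile in place of the gas phase moves the barrier, counted from the reactant at its lowest located minimum, by 0.0 kcal/mol: the two values count as about the same. At B3LYP-D3(BJ)/def2-SVP, in electronic energy, the SMD (solvation model based on density) continuum model of acetonitrile in place of the gas phase lowers the barrier, counted from the reactant at its lowest located minimum, by 1.2 kcal/mol.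

Last comes the height of the climb itself: the barrier in electronic energy above the reactant at its lowest located minimum in the gas phase, always with the saddle point and the minima on both sides as optimised at B3LYP-D3(BJ)/def2-SVP, comes to 30.2 kcal/mol at B3LYP-D3(BJ)/def2-SVP, 30.8 kcal/mol at B3LYP/6-31G(d), 34.1 kcal/mol at M06-2X/def2-TZVP, 35.1 kcal/mol at ωB97X-D/6-311+G(d,p) and 36.9 kcal/mol at ωB97M-V/def2-TZVP. The blind forecast of 29.0 kcal/mol for the barrier in electronic energy above the reactant at its lowest located minimum at ωB97M-V/def2-TZVP//B3LYP-D3(BJ)/def2-SVP in the gas phase lies 7.9 kcal/mol under the calculated value.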